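`[RhH2+:6]<-1<-2(<-[P:4](CC[P:8]2(C)C)(C)C)(<-[OH:7]C)<-[CH2:1]=[CH:3]1[C@H](CC(=[O:5])c1ccc(OC)cc1)c1cc(OC)ccc1>>[RhH+:6]<-1(<-[P:4](C)(C)CC[P:8]1(C)C)(<-[OH:7]C)[C@H:3]([C@@H](c1cc(OC)ccc1)CC(=[O:5])c1ccc(OC)cc1)[CH3:1]`

Start at the far end of the chain, on the benzene ring whose methoxy group sits opposite the ketone carbon. That carbon carries O5, and a methylene links it to a stereocentre bearing a second benzene ring, this one with its methoxy group meta. The stereocentre sits on C3, and C3 is doubly bonded to the terminal carbon C1. Now we reach the metal: C3 and C1 sit side-on on Rh6, which also carries H6 and a second hydride. In the starting complex Rh6 holds bis(dimethylphosphino)ethane and methanol.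

The step is a hydride shift from a cationic rhodium dihydride to the end carbon of a bound alkene. The complex is a cation with one charge, treated without a counterion. A neural network potential named OrbMol v2 yielded the structures and energies. Now the moving atoms. C1-H6 forms while Rh6-H6 and Rh6-C1 turn into an agostic contact.

The drawing leaves me with some questions. Does the alkene have to turn before H6 can reach C1? The alkene starts lined up with the bond from Rh6 to H6, so no turn is in the barrier. How many ligand arrangements went in? One arrangement of the ligands was computed. Where does H6 finish? At the end H6 and C1 are held by Rh6 in an agostic contact, which the drawing does not show. Does the contact between the methanol hydrogen H7 and the ketone oxygen O5 survive the step? H7···O5 stays at 1.7 Å throughout.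

On to the shape. At the start Rh6-H6 is 1.58 Å, at the transition state 1.64 Å, at the end 1.85 Å. Rh6-C1 measures 2.25 Å in the transition structure, against 2.29 Å at the start and 2.33 Å at the end. C1-H6 is 1.19 Å at the end; no length is given for C1-H6 in the transition structure, where the method is less sure. C3-C1 moves from 1.37 Å through 1.42 Å at the transition state to 1.49 Å. Rh6-C3 is 2.15 Å at the saddle and 2.07 Å at the end. At the start Rh6-P4 is 2.25 Å, at the transition state 2.31 Å, at the end 2.36 Å. At the start Rh6-P8 is 2.38 Å, at the saddle point 2.31 Å, at the end 2.23 Å.

Last, the energies. OrbMol v2 approximates ωB97M-V/def2-TZVPD; a small network trained at this level on like steps corrected the electronic energies. Electronic energies contain no zero-point energy, while a hydrogen moves in this step. The scale is gas-phase electronic energy, from the starting minimum. The step has an activation barrier of 5.9 kcal/mol. One starting conformer underlies the barrier. Counted from the start, the final form is 1.8 kcal/mol higher. The final form faces a return barrier of 4.1 kcal/mol. Only this one step of the cycle was computed.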